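Exam question: which bonds form, and which change, when the two molecules of `O=c1o[cH:8][cH:2][c:4](-c2ccccc2)[cH:1]1.[CH:9]#[CH:5]>>O=C1O[C@@H:8]2[CH:2]=[C:4](c3ccccc3)[C@H:1]1[CH:9]=[CH:5]2` become one?

In `O=c1[cH:1][c:4](-c2ccccc2)[cH:2][cH:8]o1` the reacting atoms are C1 and C8, and each carries one hydrogen. C8 bears the ring oxygen, and C1 stands next to the carbonyl carbon of the ring ester group. The phenyl group sits on C4, the neighbour of C1, and on neither reacting atom. In `[CH:9]#[CH:5]`, acetylene, the reacting atoms are C9 and C5, joined by a triple bond; each carries one hydrogen and no further group.

As drawn, from left to right, this step is a Diels-Alder reaction of a 2-pyrone with an alkyne.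

Two bonds form. C1-C9 joins the ring carbon beside the carbonyl carbon to one end of the acetylene, and C8-C5 joins the oxygen-bearing ring carbon to the other end. No bond breaks as drawn. C1-C4 drops to a single bond, and C2-C8 drops to a single bond. C4-C2 rises to a double bond. C9-C5, a triple bond on the left side, is drawn as a double bond on the right side.

The right side holds one bridged molecule, `O=C1O[C@H:8]2[CH:5]=[CH:9][C@@H:1]1[C:4](c1ccccc1)=[CH:2]2`. C1 and C8 are its bridgeheads, each a stereocentre with one hydrogen, and three bridges link them: the ester group, the C4-C2 unit bearing the phenyl group, and the C9-C5 unit from the acetylene.

The class is one in which two molecules become one; the two reaction energies told here are taken between the separate, relaxed molecules of the two sides, as the product side's energy less the reactant side's; the level is B3LYP-D3(BJ)/def2-SVP in the gas phase, for geometries and harmonic frequencies too. This step's reaction energy: -39.1 kcal/mol in electronic energy, -34.1 kcal/mol with zero-point energy; the correction is +5.0 kcal/mol. The correction is a change in zero-point energy, the energy that every vibration keeps even at absolute zero: one molecule made from two has more vibrations than the two had together. Over 22,029 computed steps of every class in which two molecules become one (up to 28 non-hydrogen atoms), the corrections centre on a median of +4.5 kcal/mol, with four in five between +3.4 kcal/mol and +5.6 kcal/mol; so a step of no known class is estimated by its electronic reaction energy plus 4.5 kcal/mol, with 1.1 kcal/mol as the margin. That margin comes from the classes counted, most of them cycloadditions, and holds less often outside them. In this one class 389 steps are counted: median correction +4.1 kcal/mol, four fifths of them between +3.7 kcal/mol and +4.6 kcal/mol; this step's own correction lies over that range. The finer rule puts the reaction energy with zero-point energy of a further step of the class at its electronic reaction energy plus 4.1 kcal/mol, margin 0.5 kcal/mol, that range's farthest reach from its median; the two margins come from how far the corrections scatter; the error of the level itself is in neither. For this step the coarser estimate is -34.6 kcal/mol, the computed value -34.1 kcal/mol: 0.5 kcal/mol away, inside the coarser rule's margin of 1.1 kcal/mol. With the class's median instead, -39.1 kcal/mol plus 4.1 kcal/mol makes -35.0 kcal/mol, 0.9 kcal/mol away from the computed -34.1 kcal/mol, outside the class's margin of 0.5 kcal/mol; the nearer estimate is the coarser one.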